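Two bonds have to break in `Fc1cc2[c:7]([C:9](=[O:5])[O-:2])[n:3][o:1][c:10]2cc1Br>>[O:5]=[C:9]=[O:2].Fc1cc([C:7]#[N:3])[c:10]([O-:1])cc1Br`: C9-C7 and N3-O1. The drawing makes no new link between atoms. Reading the labels: C9 carries O5 and O2 and is bonded to C7, N3 joins C7 to O1, and O1 is bonded to C10. The formal negative charge is on O2 at the start and on O1 at the end. In the products C9 is the carbon of carbon dioxide, with O5 and O2 both double-bonded to it, C7 and N3 make up the cyano group, and O1 is an oxide oxygen on C10.

As drawn, from left to right, this step is a Kemp decarboxylation, in which a 1,2-benzisoxazole-3-carboxylate loses carbon dioxide as the N-O bond breaks, drawn as one step.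

Open questions for myself: how high is the saddle point that takes this one molecule to those two products? How many different numbers can I honestly quote as the barrier of that same saddle point? And where does each of them start counting?

Ground rule for these notes: unless the sentence names something else, read every energy as electronic energy at ωB97M-V/def2-TZVP on geometries from B3LYP-D3(BJ)/ma-def2-SVP (with p functions on hydrogen) in a conductor-like polarizable continuum model of acetonitrile and every barrier as measured from the reactant at its lowest located minimum; the geometries were optimised in that medium too.

Electronic energy alone places the saddle point at a barrier of 28.1 kcal/mol at ωB97M-V/def2-TZVP//B3LYP-D3(BJ)/ma-def2-SVP (with p functions on hydrogen) in a conductor-like polarizable continuum model of acetonitrile, in electronic energy, above the reactant at its lowest located minimum. With zero-point energy included, the saddle point stands at a barrier of 25.3 kcal/mol at ωB97M-V/def2-TZVP//B3LYP-D3(BJ)/ma-def2-SVP (with p functions on hydrogen) in a conductor-like polarizable continuum model of acetonitrile, in electronic energy with zero-point energy, above the reactant at its lowest located minimum. As a shift, at B3LYP-D3(BJ)/ma-def2-SVP (with p functions on hydrogen) in a conductor-like polarizable continuum model of acetonitrile, electronic energy with zero-point energy in place of electronic energy lowers the barrier, counted from the reactant at its lowest located minimum, by 2.8 kcal/mol. Enthalpy is the next rung, and there the saddle point has a barrier of 25.8 kcal/mol at ωB97M-V/def2-TZVP//B3LYP-D3(BJ)/ma-def2-SVP (with p functions on hydrogen) in a conductor-like polarizable continuum model of acetonitrile, in enthalpy, above the reactant at its lowest located minimum. Here too there is a shift: at B3LYP-D3(BJ)/ma-def2-SVP (with p functions on hydrogen) in a conductor-like polarizable continuum model of acetonitrile, enthalpy in place of electronic energy lowers the barrier, counted from the reactant at its lowest located minimum, by 2.3 kcal/mol. Free energy comes next, with a barrier of 24.7 kcal/mol at ωB97M-V/def2-TZVP//B3LYP-D3(BJ)/ma-def2-SVP (with p functions on hydrogen) in a conductor-like polarizable continuum model of acetonitrile, in free energy (harmonic, 1 atm), above the reactant at its lowest located minimum. In shift form, at B3LYP-D3(BJ)/ma-def2-SVP (with p functions on hydrogen) in a conductor-like polarizable continuum model of acetonitrile, free energy (harmonic, 1 atm) in place of electronic energy lowers the barrier, counted from the reactant at its lowest located minimum, by 3.4 kcal/mol. The low modes are the next thing to vary: treated after Grimme, they give a barrier of 24.8 kcal/mol at ωB97M-V/def2-TZVP//B3LYP-D3(BJ)/ma-def2-SVP (with p functions on hydrogen) in a conductor-like polarizable continuum model of acetonitrile, in free energy (low modes after Grimme, 1 atm), above the reactant at its lowest located minimum.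

The standard state of a dissolved species' free energy is the reference concentration or pressure at which that species is taken to be present. Switching the harmonic free energy to the other standard state gives a barrier of 24.7 kcal/mol at ωB97M-V/def2-TZVP//B3LYP-D3(BJ)/ma-def2-SVP (with p functions on hydrogen) in a conductor-like polarizable continuum model of acetonitrile, in free energy (harmonic, 1 M), above the reactant at its lowest located minimum. The same switch on the Grimme treatment gives a barrier of 24.8 kcal/mol at ωB97M-V/def2-TZVP//B3LYP-D3(BJ)/ma-def2-SVP (with p functions on hydrogen) in a conductor-like polarizable continuum model of acetonitrile, in free energy (low modes after Grimme, 1 M), above the reactant at its lowest located minimum.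

Where does the count begin? One molecule goes in, and the count starts on that molecule. Everything so far starts from its lowest minimum. The minimum at the reactant end of the path is a starting point of its own, and from there the calculation has a barrier of 28.1 kcal/mol at ωB97M-V/def2-TZVP//B3LYP-D3(BJ)/ma-def2-SVP (with p functions on hydrogen) in a conductor-like polarizable continuum model of acetonitrile, in electronic energy, above the minimum at the reactant end of the path.

Last question: where does the step lead in energy? The path has a reaction energy of -26.2 kcal/mol at B3LYP-D3(BJ)/ma-def2-SVP (with p functions on hydrogen) in a conductor-like polarizable continuum model of acetonitrile, in electronic energy, between the minima at the two ends of the path. The step has a reaction energy of -26.6 kcal/mol at ωB97M-V/def2-TZVP//B3LYP-D3(BJ)/ma-def2-SVP (with p functions on hydrogen) in a conductor-like polarizable continuum model of acetonitrile, in electronic energy, between the minima at the two ends of the path.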